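Student: How high is the barrier for this step, and how does the number depend on the level at which it is quoted?

Let us start from what the drawing shows. The reactant is `C[CH2:1][CH2:2][N:8](N)C(N)=O`. C2 is a methylene carbon bonded to the nitrogen N8, and N8 in turn bears an amino group and a carbamoyl group. On its other side C2 is joined to C1, the methylene carbon of an ethyl group, and C2 also holds the hydrogen H2.

The products are `[H]/[C-:2]=[N+:8](\N)C(N)=O` and `C[CH3:1]`. Reading one side against the other, C2-C1 breaks and C2-H2 breaks, while C1-H2 forms. The ethyl group therefore leaves with a hydrogen taken from the very carbon it was attached to, and ethane results. What stays has C2 with one hydrogen and a formal negative charge, drawn with a double bond to N8, which carries the formal positive charge. The amino group and the carbamoyl group on N8 are drawn unchanged.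

At the saddle point C1, C2 and H2 form a ring of three atoms, and N8 lies outside that ring, attached to C2.

Now the energies need a convention, and here it is: what follows is electronic energy at B3LYP-D3(BJ)/def2-SVP in the gas phase wherever nothing else is named, with each barrier counted from the minimum at the reactant end of the path. The saddle point and the minima on both sides of it were optimised at B3LYP-D3(BJ)/def2-SVP, and every other level named below is a single point on those structures.

How high is the climb to the saddle point at the level of the optimisation? The answer is a 74.5 kcal/mol barrier in electronic energy above the minimum at the reactant end of the path at B3LYP-D3(BJ)/def2-SVP in the gas phase. Where does the path end? For the step as a whole the calculation finds a 52.9 kcal/mol reaction energy in electronic energy between the minima at the two ends of the path at B3LYP-D3(BJ)/def2-SVP in the gas phase.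

What does the dispersion term contribute? Leaving it out yields a 74.5 kcal/mol barrier in electronic energy above the minimum at the reactant end of the path at B3LYP/def2-SVP//B3LYP-D3(BJ)/def2-SVP in the gas phase, and at B3LYP-D3(BJ)/def2-SVP, in electronic energy, the D3(BJ) dispersion term moves the barrier, counted from the minimum at the reactant end of the path, by 0.0 kcal/mol, which counts as about the same. The two ends of the path are then separated by a 51.2 kcal/mol reaction energy in electronic energy between the minima at the two ends of the path at B3LYP/def2-SVP//B3LYP-D3(BJ)/def2-SVP in the gas phase.

What does the third level say? It yields a 79.0 kcal/mol barrier in electronic energy above the minimum at the reactant end of the path at ωB97M-V/def2-TZVP//B3LYP-D3(BJ)/def2-SVP in the gas phase. For the step as a whole it has a 52.6 kcal/mol reaction energy in electronic energy between the minima at the two ends of the path at ωB97M-V/def2-TZVP//B3LYP-D3(BJ)/def2-SVP in the gas phase. As for the shift in the barrier, set against B3LYP-D3(BJ)/def2-SVP, ωB97M-V/def2-TZVP//B3LYP-D3(BJ)/def2-SVP raises the barrier, counted from the minimum at the reactant end of the path, by 4.5 kcal/mol, both in electronic energy in the gas phase.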